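`O[C:2](O)=[O:9].C#[C:4][C:8](C)=O`

On one side stands C2, the central carbon of carbonic acid, `[O:9]=[C:2](O)O`. It carries two hydroxyl groups and a double bond to O9. On the other side stands C8, the carbonyl carbon of `C#[C:4][C:8](C)=O`. It carries a methyl group and its carbonyl oxygen, and it is joined to C4, the inner carbon of the ethynyl group. The reaction as drawn is `O[C:2](O)=[O:9].C#[C:4][C:8](C)=O>>C#[C:4][C:2](O)(O)[O:9][C:8](C)=O`.

Set the two sides against each other. C4 leaves C8 and joins C2, taking the carbon-carbon triple bond with it. O9 stays on C2 and gains C8 as a second neighbour. In the drawn product, C2 bears the two hydroxyl groups, the ethynyl group and O9, while O9 bears the acetyl group. So C4-C2 forms, C8-O9 forms, C8-C4 breaks, and C2-O9 drops to a single bond. Two bonds form and one breaks, and the hydroxyl groups, the methyl group and the oxygen on C8 stand on both sides as drawn.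

How high is the barrier to this exchange? Where on the path does the transition state lie? Do the bonds change together or one after the other? And does the path have one stage or several?

For all that comes, energies are given in electronic energy at B3LYP-D3(BJ)/def2-SVP in the gas phase, unless something else is named, and a barrier is counted from the complex of the two partners. Also, by bond order is meant the Wiberg bond order in the IAO basis.

C8 is the atom to watch, with O9 on one side of it and C4 on the other. On the climb, at 26% of the stretch of the path in which the bonds change the electronic energy at B3LYP-D3(BJ)/def2-SVP in the gas phase is 42.4 kcal/mol above the complex of the two partners, with C4-C2 at 2.34 Å (bond order 0.04), C8-O9 at 1.75 Å (0.38), C8-C4 at 1.63 Å (0.87).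

Next comes the top of the climb. In the calculation, the transition state holds C2, O9, C8 and C4 in a ring of four atoms. How high does that ring stand? The climb comes out as a 67.7 kcal/mol barrier in electronic energy above the complex of the two partners at B3LYP-D3(BJ)/def2-SVP in the gas phase. Beside it stands a 66.6 kcal/mol barrier in electronic energy above the complex of the two partners at ωB97M-V/def2-TZVP//B3LYP-D3(BJ)/def2-SVP in the gas phase.

Where on the path does this saddle point stand? The transition state comes at 54% of the stretch of the path in which the bonds change, and judged by how far the bond changes have come, the transition state is central.

Now the three bonds, each taken by itself. Do they change together or one after the other? C4-C2 is half changed at 61% of the stretch of the path in which the bonds change; C8-O9 is half changed at 42% of that stretch; C8-C4 is half changed at 50% of that stretch.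

And the number of stages? The path has a single stage.

Beyond the saddle point, the thing to look at is the link between C8 and C4, and with it the two new neighbours, C2 on C4 and O9 on C8. How do these three contacts stand there? At 97% of the stretch of the path in which the bonds change the electronic energy at B3LYP-D3(BJ)/def2-SVP in the gas phase is 28.0 kcal/mol above the complex of the two partners, with C4-C2 at 1.54 Å (bond order 0.94), C8-O9 at 1.38 Å (0.99), C8-C4 at 2.42 Å (0.02). At 97% of that stretch the path is not yet at its end: the energy there lies 15.0 kcal/mol above the minimum at the product end of the path. The calculation gives a 13.0 kcal/mol reaction energy in electronic energy between the minima at the two ends of the path at B3LYP-D3(BJ)/def2-SVP in the gas phase.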